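Notes on the groups at the reacting atoms, as drawn in `CO[C:8]1=[CH:4]C[CH:9]=[CH:5]1.N#C[C:2]#[CH:7]>>CO[C:8]1=[CH:5][C@H:9]2C[C@@H:4]1[CH:7]=[C:2]2C#N`: a methoxy group sits on C8, a cyano group sits on C2, and a methylene carbon lies next to both C4 and C9. As drawn, from left to right, this step is a Diels-Alder reaction with an alkyne as the dienophile.

The diene `CO[C:8]1=[CH:4]C[CH:9]=[CH:5]1` is a ring of five carbons with two double bonds, C4-C8 and C5-C9, joined through the single bond C8-C5. C4 and C9 are the ends of the diene, and each carries one hydrogen. C5 also carries one hydrogen, while C8 carries the methoxy oxygen in place of one. The methylene carbon closes the ring between C4 and C9, and none of its bonds is among those that change.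

The alkyne `[CH:7]#[C:2]C#N` has its triple bond between C7 and C2. C7 is the terminal carbon with one hydrogen, and C2 carries the cyano group.

The pairing as drawn: C4 takes C7 and C9 takes C2. So the end of the diene beside the methoxy-bearing carbon meets the hydrogen-bearing alkyne carbon, and the cyano-bearing carbon meets the other end. Two bonds form, C4-C7 and C9-C2. C4-C8 drops to a single bond, C5-C9 drops to a single bond, C8-C5 rises to a double bond, and C7-C2 goes from triple to double. At the saddle point the reacting atoms C4, C7, C2, C9, C5 and C8 form a ring of six atoms.

In the product `CO[C:8]1=[CH:5][C@H:9]2C[C@@H:4]1[CH:7]=[C:2]2C#N`, the methylene carbon bridges C4 and C9, which are now also linked through two unsaturated two-carbon bridges: C8-C5, with the methoxy group on C8, and C7-C2, with the cyano group on C2.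

The geometries come from B3LYP-D3(BJ)/def2-SVP; the barriers, electronic energies in the gas phase, count from the separated molecules. The barrier of this step: 9.2 kcal/mol at B3LYP-D3(BJ)/def2-SVP; 12.0 kcal/mol at B3LYP-D3(BJ)/def2-TZVP; the move, +2.8 kcal/mol. Among the 78 steps of its class computed alike the median move is +2.5 kcal/mol; between +1.6 kcal/mol and +3.1 kcal/mol lie eight of ten: this step lies inside that span. The barrier at B3LYP-D3(BJ)/def2-SVP with the class's median added came within 0.9 kcal/mol of the barrier at B3LYP-D3(BJ)/def2-TZVP in eight of ten or more of these steps: allow for as much on a next step of the class. Held against this step: the sum, 11.7 kcal/mol, lies 0.3 kcal/mol from the barrier at B3LYP-D3(BJ)/def2-TZVP, 12.0 kcal/mol: inside the allowance.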